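The reacting carbon and oxygen carry their atom labels in the reaction as drawn: `CN(C(N)=O)[CH:2]=[O:5].[H][H]>>CN(C(N)=O)[CH2:2][OH:5]`. A carbon-hydrogen bond forms, a hydrogen-oxygen bond forms, a hydrogen-hydrogen bond breaks and a carbon-oxygen double bond becomes a single bond: this pattern the step shares with the other members of its class, steps that start from two molecules, all from a public data set, all recomputed at one level. The sorting looks at the changing bonds and at which of them share an atom, at nothing beyond in the molecules; the members hold up to 9 non-hydrogen atoms. One molecule is a urea: a carbonyl group joins a terminal amino group to a nitrogen that also carries a methyl group and a formyl group. The formyl group holds two of the reacting atoms, C2 and O5, joined by a double bond. C2 bears one hydrogen and is bonded to the substituted nitrogen, while O5 is terminal and bears nothing further. The other molecule is hydrogen, whose two atoms, Ha and Hb, are joined by the single bond Hb-Ha and bear nothing else. In this step Hb-Ha breaks, C2-Ha forms at the carbon of the formyl group and O5-Hb forms at its oxygen. C2-O5 drops to a single bond. At the saddle point the reacting atoms C2, O5, Hb and Ha form a ring of four atoms. New in the product is a hydroxymethyl group on the nitrogen: C2 now bears two hydrogens, and O5 now bears Hb. The two barriers told here count from the separated molecules; in this class two molecules meet at the saddle point; all at B3LYP-D3(BJ)/def2-SVP in the gas phase, the geometries and harmonic frequencies too. To the electronic barrier is added the change in zero-point energy, the energy that a molecule's vibrations keep even at absolute zero. This step's barrier goes from 69.6 kcal/mol in electronic energy to 70.9 kcal/mol with zero-point energy: by +1.3 kcal/mol. The class is counted over 44 steps: their median correction is +1.8 kcal/mol, and four in five of them fall between +1.1 kcal/mol and +3.0 kcal/mol; the step told here lies inside that range. To estimate a further step of this class, add 1.8 kcal/mol to its electronic barrier and expect to be within 1.2 kcal/mol, as for at least four in five counted steps. This step's own sum, 71.4 kcal/mol, misses the computed 70.9 kcal/mol by 0.5 kcal/mol: inside the margin.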